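What the forecaster had in front of it were structures and nothing computed: the two molecules, the bonds that change, the level, the medium and what was asked, but no energy, no length, no charge and no orbital of the calculation. Nothing in the drawing gives a barrier, a distance or the look of the transition state; those were the questions put to it. The reaction as drawn is `COC[N:4]=[N+:1]=[N-:5].CC(=O)c1ccc([C:3]#[CH:7])cc1>>COC[n:4]1[n:1][n:5][cH:7][c:3]1-c1ccc(C(C)=O)cc1`. The step drawn here, read from left to right, is a 1,3-dipolar cycloaddition of an azide to an alkyne. Partner A is `COC[N:4]=[N+:1]=[N-:5]`, which bears N1, N4 and N5, and partner B is `[CH:7]#[C:3]c1ccc(C(C)=O)cc1`, which bears C3 and C7. Partner A is a chain of three nitrogens in which N4 carries the methoxymethyl group, N1 stands in the middle with the formal positive charge and N5 is the free end with the formal negative charge. Partner B has a triple bond between C3 and C7; C3 bears a benzene ring with an acetyl group in the para position, and C7 bears a hydrogen. Every atom on the left stands again on the right. Two bonds form, N4-C3 and N5-C7, and they close a five-membered ring of N4, N1, N5, C7 and C3. In that ring the methoxymethyl group on N4 and the benzene ring on C3 sit on neighbouring atoms.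

The forecaster assumed that the methoxymethyl group would leave the azide electronically ordinary. The forecaster reasoned that the acetyl group would pull electron density out of the triple bond and, mistakenly, that this would make C3 the electrophilic end; such a pull makes the far carbon, C7, the electrophilic one. It wrongly thought N4 the less nucleophilic nitrogen, though in an azide the substituted nitrogen is the more nucleophilic end, and it reasoned that a pairing of N4 with C3 would run against this supposed bias. The group on N4 and the ring on C3 were expected to make that pairing harder still. The forecaster thought an uncatalysed step of this sort intrinsically slow, and it guessed a barrier above the complex of the two partners to match. The forecaster mistook N5 for the more nucleophilic end, which is in fact N4. On that premise N5-C7 should be somewhat more developed than N4-C3 at the transition state, with a shorter distance to match. The forecaster pictured both distances as still long, and it expected a central transition state.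

The calculation can now speak to these items in turn. Unless something else is named, barriers are counted from the complex of the two partners and given in electronic energy, in the gas phase, at ωB97M-V/def2-TZVP//B3LYP-D3(BJ)/def2-SVP. Along the path the bonds change in one stage. For the height of the step, the calculation gives a 22.7 kcal/mol barrier in electronic energy above the complex of the two partners at ωB97M-V/def2-TZVP//B3LYP-D3(BJ)/def2-SVP in the gas phase. The blind forecast of 25.5 kcal/mol for the barrier in electronic energy above the complex of the two partners at ωB97M-V/def2-TZVP//B3LYP-D3(BJ)/def2-SVP in the gas phase came out 2.8 kcal/mol too high. At the other end of the step stands a reaction energy of -66.6 kcal/mol in electronic energy between the minima at the two ends of the path at ωB97M-V/def2-TZVP//B3LYP-D3(BJ)/def2-SVP in the gas phase.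

Turning to the frontier orbitals, partner A has the HOMO of partner A at -7.3 eV at B3LYP-D3(BJ)/def2-SVP and the LUMO of partner A at -0.8 eV at B3LYP-D3(BJ)/def2-SVP. Partner B has the HOMO of partner B at -6.8 eV at B3LYP-D3(BJ)/def2-SVP and the LUMO of partner B at -2.1 eV at B3LYP-D3(BJ)/def2-SVP. Across the two partners, the gap from the HOMO of partner A to the LUMO of partner B at B3LYP-D3(BJ)/def2-SVP, 5.2 eV, is smaller than the gap from the HOMO of partner B to the LUMO of partner A at B3LYP-D3(BJ)/def2-SVP, 6.0 eV.

Next comes the geometry of the saddle point. The optimised structure has N4-C3 measuring 2.24 Å at the transition state. The forecast of 2.30 Å for N4-C3 came out 0.06 Å too long, which counts as a hit. At the terminal nitrogen the computed structure has N5-C7 measuring 2.11 Å. The forecast of 2.20 Å for N5-C7 came out 0.09 Å too long, which counts as a hit. The closed ring has N4-C3 measuring 1.37 Å at the product end of the path and N5-C7 measuring 1.36 Å.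

How far have the bonds come at the saddle point? The bond orders are of Wiberg's kind, in the IAO basis and the charges are IAO charges, at B3LYP-D3(BJ)/def2-SVP. The saddle point carries a net charge of 0.01 e on partner A at the transition state and a net charge of -0.01 e on partner B at the transition state. The path opens with -0.33 e on N4 at the reactant end of the path and passes to -0.23 e on N4 at the transition state. The terminal nitrogen opens with -0.19 e on N5 at the reactant end of the path and passes to -0.14 e on N5 at the transition state. At the aryl-bearing carbon the two points have -0.03 e on C3 at the reactant end of the path and -0.02 e on C3 at the transition state. At the terminal carbon they have -0.21 e on C7 at the reactant end of the path and -0.21 e on C7 at the transition state. Of the forming bonds, the structure has N4-C3 with a bond order of 0.25 and N5-C7 with a bond order of 0.34. Of the bonds within the two partners, the same structure has N4-N1 with a bond order of 1.45, N1-N5 with a bond order of 2.12 and C3-C7 with a bond order of 2.48. N4-C3 has covered 20% of the way to its product bond order, and N5-C7 has covered 25% of the way to its product bond order. The two forming bonds have made 22% of their change in bond order on average, with a synchronicity of 0.90 at the transition state. The blind forecast that the transition state would be central does not hold: this is an early transition state.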